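We look first at which groups sit on the reacting atoms in `N#CC[N:2]=[N+:8]=[N-:7].CC(C)(C)C[C:1]#[CH:6]>>CC(C)(C)C[c:1]1[n:7][n:8][n:2](CC#N)[cH:6]1`. The azide nitrogen N2 carries a methylene, and that methylene carries the cyano group. On the alkyne, C1 carries the neopentyl group and C6 carries a hydrogen. Two bonds form, N2-C6 and N7-C1. The product as drawn holds a five-membered ring.

The step drawn here, read from left to right, is a 1,3-dipolar cycloaddition of an azide to an alkyne.

What might we expect before any energy goes on the board? The forecaster reasoned that the cyano group would withdraw electrons through the methylene and would give a mild acceleration. The forecaster argued that the two pi systems would still have to distort before bonding. It expected the electron-poor azide to pull the barrier down somewhat against that cost. The forecaster expected a negative reaction energy from the new ring and from the high energy stored in the alkyne.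

Now we fix our convention: energies are given in electronic energy at ωB97M-V/def2-TZVP//B3LYP-D3(BJ)/def2-SVP in the gas phase and a barrier is counted from the separated molecules, unless something else is named. For the saddle point, the calculation gives a barrier that comes to 19.4 kcal/mol above the separated molecules, in electronic energy at ωB97M-V/def2-TZVP//B3LYP-D3(BJ)/def2-SVP in the gas phase. The blind forecast of 24.0 kcal/mol for the barrier in electronic energy above the separated molecules at ωB97M-V/def2-TZVP//B3LYP-D3(BJ)/def2-SVP in the gas phase lies 4.6 kcal/mol over the calculated value.

One saddle point can carry several heights, so we go through the kinds of energy in turn. Zero-point energy comes first, and with it we write a barrier that comes to 20.0 kcal/mol above the separated molecules, in electronic energy with zero-point energy at ωB97M-V/def2-TZVP//B3LYP-D3(BJ)/def2-SVP in the gas phase. Enthalpy is the next entry on the board, with a barrier that comes to 19.7 kcal/mol above the separated molecules, in enthalpy at ωB97M-V/def2-TZVP//B3LYP-D3(BJ)/def2-SVP in the gas phase. Free energy brings us to a barrier that comes to 31.5 kcal/mol above the separated molecules, in free energy (harmonic, 1 atm) at ωB97M-V/def2-TZVP//B3LYP-D3(BJ)/def2-SVP in the gas phase.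

Then there is the handling of soft vibrations. The treatment of low modes after Grimme gives each vibration an entropy between that of a harmonic oscillator and that of a free rotor, closer to the rotor the softer the vibration, while zero-point energy and enthalpy stay harmonic. That treatment leaves us with a barrier that comes to 33.0 kcal/mol above the separated molecules, in free energy (low modes after Grimme, 1 atm) at ωB97M-V/def2-TZVP//B3LYP-D3(BJ)/def2-SVP in the gas phase.

The standard state comes last among the kinds. For the harmonic case we now have a barrier that comes to 29.6 kcal/mol above the separated molecules, in free energy (harmonic, 1 M) at ωB97M-V/def2-TZVP//B3LYP-D3(BJ)/def2-SVP in the gas phase. For the Grimme case we write a barrier that comes to 31.1 kcal/mol above the separated molecules, in free energy (low modes after Grimme, 1 M) at ωB97M-V/def2-TZVP//B3LYP-D3(BJ)/def2-SVP in the gas phase.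

So far every count has started from the separated molecules. The two partners also form a complex at the reactant end of the path, and that minimum is a starting point of its own. From there the electronic count stands at a barrier that comes to 23.7 kcal/mol above the complex of the two partners, in electronic energy at ωB97M-V/def2-TZVP//B3LYP-D3(BJ)/def2-SVP in the gas phase. The free-energy count from that minimum comes out as a barrier that comes to 24.7 kcal/mol above the complex of the two partners, in free energy (harmonic, 1 atm) at ωB97M-V/def2-TZVP//B3LYP-D3(BJ)/def2-SVP in the gas phase. With the Grimme treatment we get a barrier that comes to 24.3 kcal/mol above the complex of the two partners, in free energy (low modes after Grimme, 1 atm) at ωB97M-V/def2-TZVP//B3LYP-D3(BJ)/def2-SVP in the gas phase.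

Now for the gap between the two zeros themselves. Counted from the complex of the two partners the barrier in electronic energy at B3LYP-D3(BJ)/def2-SVP in the gas phase is 6.0 kcal/mol higher than counted from the separated molecules. The depth of the complex is no sharp number here: in a double-zeta basis close partners borrow each other's basis functions, and that lowers both the complex and the transition state by a few kcal/mol against the separated molecules.

We turn to where the step leads.

The path ends with a reaction energy of -68.9 kcal/mol between the minima at the two ends of the path, in electronic energy at ωB97M-V/def2-TZVP//B3LYP-D3(BJ)/def2-SVP in the gas phase. The geometry method has a reaction energy of -67.8 kcal/mol between the minima at the two ends of the path, in electronic energy at B3LYP-D3(BJ)/def2-SVP in the gas phase. The two sides show a reaction energy of -73.1 kcal/mol between the separate, relaxed molecules of the two sides, in electronic energy at ωB97M-V/def2-TZVP//B3LYP-D3(BJ)/def2-SVP in the gas phase. The blind forecast of -58.0 kcal/mol for the reaction energy in electronic energy between the separate, relaxed molecules of the two sides at ωB97M-V/def2-TZVP//B3LYP-D3(BJ)/def2-SVP in the gas phase lies 15.1 kcal/mol over the calculated value.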